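`C[CH:1]=[C:4]=O.COC(OC)[CH:5]=[O:9]>>COC(OC)[C@H:5]1[C@H:1](C)[C:4](=O)[O:9]1`

`O=[C:4]=[CH:1]Br.COC(OC)[CH:5]=[O:9]>>COC(OC)[C@H:5]1[C@H:1](Br)[C:4](=O)[O:9]1`

Taken from left to right as drawn, each of the two reactions is a [2+2] cycloaddition of a ketene with a carbonyl compound to a beta-lactone.

Both reactions start from the same aldehyde, `COC([CH:5]=[O:9])OC`, whose carbonyl carbon is C5 and whose carbonyl oxygen is O9, and both end in the same kind of ring. On the left-hand side of the methyl member, the aldehyde stands beside the ketene `C[CH:1]=[C:4]=O`; on the left-hand side of the bromo member, it stands beside the ketene `O=[C:4]=[CH:1]Br`. In each ketene, C4 is the central carbon, double-bonded to its oxygen and to C1. The right-hand side is one molecule in each case: `COC(OC)[C@@H:5]1[O:9][C:4](=O)[C@H:1]1C` for the methyl member and `COC(OC)[C@@H:5]1[O:9][C:4](=O)[C@H:1]1Br` for the bromo member. Each is a four-membered ring made of C1, C4, O9 and C5. The right-hand side has two new bonds: C1-C5 forms and C4-O9 forms. Two double bonds are gone: C1-C4 drops to a single bond, and C5-O9 drops to a single bond. The one group that differs is the substituent on C1, a methyl group in the methyl member and a bromine atom in the bromo member. It sits directly on C1, an atom whose bonds change, on the left-hand side as the ketene end and on the right-hand side as a ring carbon bonded to C4 and C5.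

A difference of 1.0 kcal/mol or less is too close to call; above that, the lower reaction energy is the more negative or less positive one; the four numbers rest on the structures optimised at B3LYP-D3(BJ)/def2-SVP, on which the harmonic frequencies are computed at the same level; the level B3LYP-D3(BJ)/def2-SVP and the gas phase are common to the four reaction energies; for both members the reaction energy is taken between the separate, relaxed molecules of the two sides, right-hand side less left-hand side; in the zero-point-corrected energy each molecule's electronic energy is raised by the zero-point energy of its harmonic vibrations.

In electronic energy, -39.2 kcal/mol is computed as the reaction energy of the methyl member, -41.2 kcal/mol as that of the bromo member; the two differ by 2.0 kcal/mol, with the bromo member the lower.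

The methyl member's reaction energy in the zero-point-corrected energy amounts to -34.1 kcal/mol, the bromo member's to -36.3 kcal/mol, so that the bromo member lies 2.2 kcal/mol lower.

The difference, the bromo member's reaction energy less the methyl member's, is what a formal exchange would cost or give: the bromo member's reaction forwards together with the methyl member's backwards.

The step from electronic energy to the zero-point-corrected energy changes the reaction energy of the methyl member by +5.1 kcal/mol and that of the bromo member by +4.9 kcal/mol: the difference goes from -2.0 kcal/mol to -2.2 kcal/mol, a change of 0.2 kcal/mol.

For 461 counted pairs from 357 reactions of the class, a reaction energy shifts by 4.8 kcal/mol in the median, a difference by 0.2 kcal/mol (sizes only); eight in ten differences change by 0.4 kcal/mol at most; of 393 pairs with a lower member in electronic energy, that member is still the lower in the zero-point-corrected energy in 388, the other one in none, and the call is too close in 5; the pairs counted for the class include this pair.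

If a pair is a new one of this class, the difference in the zero-point-corrected energy can be put equal to the one in electronic energy, a rule that is off by 0.4 kcal/mol or less eight times out of ten; of the 393 ranked pairs the ranking survives in 388; single reaction energies are shifted at least twice as much, 4.8 kcal/mol against 0.2 kcal/mol in the median; the counts compare one setting with the other and give no verdict on the harmonic treatment.

The rule, applied to this pair, misses by 0.2 kcal/mol, within the 0.4 kcal/mol allowed; the ranking is the same both times: the bromo member lies lower in electronic energy and in the zero-point-corrected energy.

How often such an estimate holds was counted on some computed cases of the class; for further cases it may hold less often.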